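At the saddle point of `c1csc([C:2]#[N+:6][O-:9])c1.CS[CH:3]=[CH2:7]>>CS[C@@H:3]1[C:2](c2cccs2)=[N:6][O:9][CH2:7]1`, the reacting atoms C2, N6, O9, C7 and C3 form a ring of five atoms, and the bonds change in this ring. The step drawn here, read from left to right, is a 1,3-dipolar cycloaddition of a nitrile oxide to an alkene. In `[O-:9][N+:6]#[C:2]c1cccs1`, C2 carries the thiophene ring and is bonded to N6, and N6 is bonded to O9; N6 bears the formal positive charge and O9 the formal negative one. In `[CH2:7]=[CH:3]SC`, C3 carries the methylthio group and C7 is the methylene end of the double bond. Two bonds form: C2-C3 and O9-C7. C3-C7 drops to a single bond. C2-N6 is drawn triple on the reactant side and double in the product `CS[C@H:3]1[CH2:7][O:9][N:6]=[C:2]1c1cccs1`, where C3 bears the sulfur group and C2 bears the thiophene ring.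

The saddle point and the minima on both sides were optimised at B3LYP-D3(BJ)/def2-SVP, and each other level named below is a single point on those structures. Energies are given in electronic energy at B3LYP-D3(BJ)/def2-SVP in the gas phase and a barrier is counted from the separated molecules, unless something else is named. How high is the barrier on the way to the new bonds C2-C3 and O9-C7? How far does that number differ from one level to the next?

Take the single points one by one. For the first, in electronic energy in the gas phase, the change from B3LYP-D3(BJ)/def2-SVP to B3LYP/6-31G(d)//B3LYP-D3(BJ)/def2-SVP raises the barrier, counted from the separated molecules, by 6.7 kcal/mol. For the second, in electronic energy in the gas phase, the change from B3LYP-D3(BJ)/def2-SVP to M06-2X/6-31G(d)//B3LYP-D3(BJ)/def2-SVP raises the barrier, counted from the separated molecules, by 3.9 kcal/mol. For the third, in electronic energy in the gas phase, the change from B3LYP-D3(BJ)/def2-SVP to PBE0-D3(BJ)/def2-SVP//B3LYP-D3(BJ)/def2-SVP moves the barrier, counted from the separated molecules, by 0.4 kcal/mol: the two values count as about the same. For the fourth, in electronic energy in the gas phase, the change from B3LYP-D3(BJ)/def2-SVP to PBE0-D3(BJ)/def2-TZVP//B3LYP-D3(BJ)/def2-SVP raises the barrier, counted from the separated molecules, by 3.0 kcal/mol.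

Now the barriers themselves, with the levels in the same order. One set of structures, the saddle point and the minima on both sides as optimised at B3LYP-D3(BJ)/def2-SVP, gives a barrier in electronic energy above the separated molecules in the gas phase of 11.0 kcal/mol at B3LYP-D3(BJ)/def2-SVP, 17.7 kcal/mol at B3LYP/6-31G(d), 14.9 kcal/mol at M06-2X/6-31G(d), 11.4 kcal/mol at PBE0-D3(BJ)/def2-SVP and 14.0 kcal/mol at PBE0-D3(BJ)/def2-TZVP.

The energy between the two ends of the step remains to be asked about. What does each level give for it? The geometry's own level has a reaction energy that comes to -43.0 kcal/mol between the separate, relaxed molecules of the two sides, in electronic energy at B3LYP-D3(BJ)/def2-SVP in the gas phase. The first single point brings a reaction energy that comes to -38.6 kcal/mol between the separate, relaxed molecules of the two sides, in electronic energy at B3LYP/6-31G(d)//B3LYP-D3(BJ)/def2-SVP in the gas phase. The second brings a reaction energy that comes to -53.2 kcal/mol between the separate, relaxed molecules of the two sides, in electronic energy at M06-2X/6-31G(d)//B3LYP-D3(BJ)/def2-SVP in the gas phase. The third brings a reaction energy that comes to -49.2 kcal/mol between the separate, relaxed molecules of the two sides, in electronic energy at PBE0-D3(BJ)/def2-SVP//B3LYP-D3(BJ)/def2-SVP in the gas phase. The fourth brings a reaction energy that comes to -45.8 kcal/mol between the separate, relaxed molecules of the two sides, in electronic energy at PBE0-D3(BJ)/def2-TZVP//B3LYP-D3(BJ)/def2-SVP in the gas phase.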